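Note to self, the step as drawn: `O1[CH2:4][C@@H]1c1cc(C(F)(F)F)cc(C(F)(F)F)c1.c1cc2c(cc1)C(=O)[N:1](C2=O)[O:7]>>[CH:4]1[C@H](c2cc(C(F)(F)F)cc(c2)C(F)(F)F)O1.c1c2C([N:1](C(c2ccc1)=O)[OH:7])=O`.

On the substrate, C4 is the methylene carbon of the three-membered epoxide ring. It is bonded to the ring oxygen, to the other ring carbon, to H4 and to one further hydrogen. The aryl group with its two trifluoromethyl groups is bonded to that other ring carbon, so it stands next to C4 and not on it. On the phthalimide oxyl, O7 is bonded to N1, and N1 lies between the two carbonyl groups of a five-membered ring. As drawn, O7 carries the unpaired electron on the left, and C4 carries it on the right, with the epoxide ring closed on both sides.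

The reaction is a hydrogen atom transfer to the phthalimide N-oxyl radical.

H4-O7 forms and C4-H4 breaks. N1-O7 is drawn as a single bond on both sides. Three things to pin down: how long are the two reacting bonds at the saddle point, does N1-O7 change length as well, and what does the step cost?

The transition state has H4-O7 at 1.17 Å and C4-H4 at 1.37 Å at the saddle. For comparison, the two outer structures give a C4-H4 length of 1.08 Å at the start of the path and H4-O7 measuring 0.98 Å at the product end.

Now the bond next to the oxygen that takes up the hydrogen. Its three lengths are N1-O7 measuring 1.25 Å in the path's first minimum, N1-O7 measuring 1.33 Å at the saddle point and N1-O7 measuring 1.36 Å at the path's end.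

On to the energy: the measure is gas-phase free energy (low modes after Grimme, 298 K, 1 atm), from the two partners' complex. The origin of both geometries and energies is OrbMol v2, which is a neural network potential. The potential was built to copy ωB97M-V/def2-TZVPD. Electronic energies were corrected by a small network taught on similar steps at the potential's target DFT level.

How high does the barrier lie? The computation finds a 26.1 kcal/mol barrier. One conformer and arrangement of the partners was followed, and a lower one is not ruled out.

And how do the two sides of the step compare? This step has an energy of reaction of 20.6 kcal/mol from one end of the path to the other, with the products still together as one complex. The thermal terms come from the uncorrected potential.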